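Notes to self on one cycloaddition, working outward from the drawn structures. In `C[N-:2][N+:7]#[C:3]C(F)(F)F` the chain runs from a methyl group on N2 through N7 to C3, and C3 bears a trifluoromethyl group. N2 carries the formal minus charge and N7 the formal plus charge, with N2 and C3 as the two ends of the chain. In `CC(=O)O[CH:6]=[CH2:9]` the alkene has two carbons of different kinds: C6 bears the acetoxy group through its oxygen, while C9 is a bare methylene end.

Each end of the chain has to find one alkene carbon, and there are two ways to pair them. The names of the two paths say where the substituted carbon C6 ends up. On the substituted carbon at carbon path, C3-C6 forms and N2-C9 forms: `C[N-:2][N+:7]#[C:3]C(F)(F)F.CC(=O)O[CH:6]=[CH2:9]>>CC(=O)O[C@@H:6]1[C:3](C(F)(F)F)=[N:7][N:2](C)[CH2:9]1`. In the product `CC(=O)O[C@H:6]1[CH2:9][N:2](C)[N:7]=[C:3]1C(F)(F)F`, C6 is the ring neighbour of C3 and C9 is joined to N2. On the substituted carbon at nitrogen path, C3-C9 forms and N2-C6 forms: `C[N-:2][N+:7]#[C:3]C(F)(F)F.CC(=O)O[CH:6]=[CH2:9]>>CC(=O)O[C@@H:6]1[N:2](C)[N:7]=[C:3](C(F)(F)F)[CH2:9]1`. In the product `CC(=O)O[C@H:6]1[CH2:9][C:3](C(F)(F)F)=[N:7][N:2]1C`, C6 sits between N2 and C9, and C9 is joined to C3. The remaining changes are shared: C6-C9 drops to a single bond and C3-N7 drops to a double bond. Either way two bonds form and a five-membered ring closes, made of C3, N7, N2 and the two alkene carbons. Same atoms, same count of new bonds; the pairing is the whole difference.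

What would one expect from these structures alone? The forecaster reasoned that the trifluoromethyl group would pull electron density out of C3 and make it the electrophilic end of the dipole. It reasoned that the methyl group and the formal minus charge would make N2 the nucleophilic end. The forecaster reasoned that the acetoxy oxygen would donate into the double bond, and that C9 would be the nucleophilic alkene carbon. It reasoned that C6 would be the carbon best able to carry positive character. The forecaster expected that the main bonding interaction would join C9 to C3, and that N2 would close onto C6. The forecaster judged that the reverse pairing would misalign frontier orbital coefficients and charges alike. The forecaster expected that the substituted carbon at nitrogen path would have the lower barrier, and it guessed a size for the gap.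

What follows is electronic energy at ωB97M-V/def2-TZVP on geometries from B3LYP-D3(BJ)/def2-SVP in the gas phase wherever nothing else is named, with each barrier counted from the separated molecules. On the order of the two barriers, the blind forecast that the substituted carbon at nitrogen path would have the lower barrier holds: the barrier in electronic energy above the separated molecules at ωB97M-V/def2-TZVP//B3LYP-D3(BJ)/def2-SVP in the gas phase on the substituted carbon at carbon path, 8.2 kcal/mol, is higher than that on the substituted carbon at nitrogen path, 5.1 kcal/mol. The blind forecast of 3.5 kcal/mol for the gap by which the substituted carbon at nitrogen path would lie below the other, both barriers taken in electronic energy above the separated molecules at ωB97M-V/def2-TZVP//B3LYP-D3(BJ)/def2-SVP in the gas phase, came out 0.4 kcal/mol too large, which counts as a hit.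

Now the structures behind those barriers, one path at a time. The bond orders are of Wiberg's kind, in the IAO basis and the charges are IAO charges, at B3LYP-D3(BJ)/def2-SVP. Both saddle points hold a ring of five reacting atoms. Take the pairing of C3 with C6 and N2 with C9: the optimised structure has C3-C6 at 2.31 Å and N2-C9 at 2.41 Å at the transition state of the substituted carbon at carbon path. Swap the partners, C3 with C9 and N2 with C6, and the saddle point shows C3-C9 at 2.30 Å and N2-C6 at 2.55 Å at the transition state of the substituted carbon at nitrogen path. How far along the way to the ring do these structures stand? The transition state is early in both paths.

At the fork, the substituted carbon at nitrogen path is favoured over the substituted carbon at carbon path, of the paths computed: the barrier in electronic energy above the separated molecules at ωB97M-V/def2-TZVP//B3LYP-D3(BJ)/def2-SVP in the gas phase of the substituted carbon at nitrogen path lies 3.1 kcal/mol below that of the substituted carbon at carbon path.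

What sets the two saddle points apart? Start with the carbon end of the chain: the charge on C3 at the transition state of the substituted carbon at carbon path, -0.09 e, and that at the transition state of the substituted carbon at nitrogen path, -0.08 e, are about the same. At the nitrogen end, the charge on N2 at the transition state of the substituted carbon at nitrogen path, -0.19 e, is more negative than that at the transition state of the substituted carbon at carbon path, -0.15 e. The alkene carbons carry 0.04 e on C6 at the transition state of the substituted carbon at carbon path and -0.32 e on C9. Their counterparts carry 0.06 e on C6 at the transition state of the substituted carbon at nitrogen path and -0.33 e on C9.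

Both paths end in a five-membered ring with the acetoxy group on C6, and the two rings have their own energies: the reaction energy in electronic energy between the separate, relaxed molecules of the two sides at ωB97M-V/def2-TZVP//B3LYP-D3(BJ)/def2-SVP in the gas phase on the substituted carbon at nitrogen path, -79.0 kcal/mol, is lower than that on the substituted carbon at carbon path, -71.3 kcal/mol. One more pair of barriers to remember: the barrier in electronic energy above the separated molecules at B3LYP-D3(BJ)/def2-SVP in the gas phase on the substituted carbon at nitrogen path, -0.2 kcal/mol, is lower than that on the substituted carbon at carbon path, 2.8 kcal/mol.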